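We begin with what the forecaster had in front of it: the structures, the list of bonds that change, the level, the medium and the questions asked. It had no number of the calculation, whether energy, length or charge. On the board we write the reaction as it was given: `C/[C:5](O)=[N:8]\[CH:3]1[NH:4][CH:7]1[CH2:6]O>>[H]/[N:4]=[CH:7]/[CH:3]=[N:8]\[C:5](C)(O)[CH2:6]O`.

Let us read the left side. C3, N4 and C7 make a three-membered ring. C3 carries N8, and N8 is double-bonded to C5, which holds a methyl group and a hydroxyl group. C7 carries C6, a methylene end with its own hydroxyl group. On the right the ring is gone, and C6 is bonded to C5. So C6-C7 breaks, C5-C6 forms and C3-N4 breaks. C7-N4 rises to a double bond, C3-N8 rises to a double bond, and C5-N8 drops to a single bond.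

The forecaster pictured this as a long-range shift of a saturated carbon between non-adjacent centres. It reasoned that such a shift has no obvious low-energy orbital pathway. The forecaster thought the migrating carbon would be partly bonded to two distant atoms in a bridged arrangement. It argued that opening the ring and making the two new double bonds should give some pull toward the product. Even so, the forecaster judged that three bonds reorganising at once should keep the barrier far above ordinary pericyclic values.

For the transition state, the forecaster expected C6 to stand roughly midway between its two partners. The forecaster expected C5-C6 to be the slightly longer of the two partial bonds. The forecaster concluded that the transition state should be central, with ring opening and bond exchange all advancing together and no single bond dominating.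

Now we turn to the calculation. Energies are given in electronic energy at ωB97M-V/def2-TZVP//B3LYP-D3(BJ)/def2-SVP in the gas phase, unless something else is named, and a barrier is counted from the minimum at the reactant end of the path. How high is the pass? The transition state is a saddle point with a single imaginary frequency of 559i cm-1. On the geometries optimised at B3LYP-D3(BJ)/def2-SVP, the saddle point's and those of the minima on both sides, the barrier in electronic energy above the minimum at the reactant end of the path in the gas phase comes to 75.2 kcal/mol at B3LYP-D3(BJ)/def2-SVP, 85.7 kcal/mol at M06-2X/def2-TZVP and 84.2 kcal/mol at ωB97M-V/def2-TZVP. The blind forecast of 60.0 kcal/mol for the barrier in electronic energy above the minimum at the reactant end of the path at ωB97M-V/def2-TZVP//B3LYP-D3(BJ)/def2-SVP in the gas phase came out 24.2 kcal/mol too low.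

And the far end of the path? Between the two minima the calculation arrives at a reaction energy in electronic energy between the minima at the two ends of the path at ωB97M-V/def2-TZVP//B3LYP-D3(BJ)/def2-SVP in the gas phase that comes to 5.8 kcal/mol.

We turn to the bonds at C6. The optimised structures give C6-C7 measuring 1.52 Å at the reactant end of the path and then C6-C7 measuring 2.05 Å at the transition state. The forecast of 2.10 Å for C6-C7 came out 0.05 Å too long, which counts as a hit. For the partner at C5 we write down C5-C6 measuring 1.54 Å at the product end of the path and then C5-C6 measuring 2.45 Å at the transition state. The forecast of 2.20 Å for C5-C6 came out 0.25 Å too short. C6-C7 at the transition state, 2.05 Å, is shorter than C5-C6, 2.45 Å. We write the ring bond beside them, with C3-N4 measuring 1.47 Å at the reactant end of the path and C3-N4 measuring 2.31 Å at the transition state.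

What moves in the imaginary mode? C6-C7 makes up 67% of the stretching of the three forming and breaking bonds in the imaginary mode, C5-C6 makes up 31% of the stretching of the three forming and breaking bonds in the imaginary mode, and C3-N4 makes up 2% of the stretching of the three forming and breaking bonds in the imaginary mode.

Next we want the electrons. The bond orders are of Wiberg's kind, in the IAO basis and the charges are IAO charges, at B3LYP-D3(BJ)/def2-SVP. The bonds at C6 and the ring bond carry a bond order of 0.25 for C5-C6 at the transition state, a bond order of 0.47 for C6-C7 and a bond order of 0.14 for C3-N4. Around the rest of the skeleton we find a bond order of 1.51 for C7-N4, a bond order of 1.72 for C3-N8 and a bond order of 1.27 for C5-N8. On the carbon that moves we note a charge of -0.03 e on C6 at the reactant end of the path and a charge of -0.16 e on C6 at the transition state. The ring nitrogen shows a charge of -0.44 e on N4 at the reactant end of the path and a charge of -0.54 e on N4 at the transition state.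

How far has each bond come? C5-C6 stands at 26% of its change in bond order, while C6-C7 stands at 52% of its change in bond order. C3-N4 stands at 87% of its change in bond order. Along the path C3-N4 changes before C6-C7. The forecast that ring opening and bond exchange would advance together does not hold: ring opening runs ahead. On average the three forming and breaking bonds stand at 55% of their change in bond order at the transition state, and beside it stands a synchronicity of 0.71 at the transition state. Along the path the bonds change in one stage.

The look of the transition state is the remaining question on the board. The blind forecast that the transition state would be central holds: the transition state is central.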